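`[RhH:3]<-1(<-[C-]#[O+])(<-[CH:1](=[CH2:2]1)CSc1sc(nn1)NC(Nc1ccc(Br)cc1)=O)(<-[P](C(C)(C)C)(C(C)(C)C)C(C)(C)C)<-[C-:5]#[O+]`

How high is the barrier for H3 to move from rhodium onto the alkene? Start with the drawing: `[RhH:3]<-1(<-[C-]#[O+])(<-[CH:1](=[CH2:2]1)CSc1sc(nn1)NC(Nc1ccc(Br)cc1)=O)(<-[P](C(C)(C)C)(C(C)(C)C)C(C)(C)C)<-[C-:5]#[O+]>>[Rh:3](<-[C-:5]#[O+])([C@@H:1]([CH3:2])CSc1nnc(s1)NC(=O)Nc1ccc(cc1)Br)(<-[C-]#[O+])<-[P](C(C)(C)C)(C(C)(C)C)C(C)(C)C`

The step is a hydride shift from rhodium to the end carbon of a bound alkene. In the drawing C2-H3 forms while Rh3-H3 and Rh3-C2 break. On the metal, H3 sits as a hydride and C1-C2 as a side-on alkene. In the starting complex Rh3 holds tri-tert-butylphosphine and two carbon monoxide ligands. C1 carries a methylene that leads through sulfur to a thiadiazole ring, and from there a urea link runs out to a bromophenyl ring. The alkene starts turned across the bond from Rh3 to H3 and must line up on the way. OrbMol v2 (a neural network potential) provided both energies and geometries.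

The forecaster worked blind: it saw the structures, the kind of step and a remark on the starting form, and no number. The forecaster read the start as a crowded, electron-saturated hydride, with the very bulky phosphine and the strongly accepting carbonyls holding H3 tightly and the electron-poor metal gripping the alkene only moderately. It reasoned that C1-C2 had to turn into line with Rh3-H3 and the hydride had to bend toward C2, and it counted that turn as a real cost, with the substituted alkene pushing past the tert-butyl groups. It took the hydrogen transfer itself as easy on rhodium, since the spherical hydrogen orbital can bond to C2 and the metal at once. It then added a penalty for placing the metal on the substituted carbon C1, which forced the branched alkyl toward the phosphine, and a further slight one for partial positive charge on C1 beside the electron-withdrawing sulfur-bearing methylene, though that polarity is probably mistaken, since the carbon that takes the metal usually gains partial negative charge. For the end it pictured an unsaturated alkyl, where a strong new carbon-hydrogen bond and relief of crowding offset the lost alkene hold and metal-hydride bond, leaving the step a little downhill. It pictured the saddle point as compact and fairly early, with Rh3-H3 stretched only a little and C2-H3 still long.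

Now the calculated path. OrbMol v2 was fitted to ωB97M-V/def2-TZVPD, and a small network taught at this level on like steps corrected its electronic energies. Energies first, then the atoms. Gas-phase electronic energy is meant, counted from the starting form. The path climbs to a saddle point 14.7 kcal/mol above the start. A single initial conformer stands behind the barrier. The guess for the barrier, 12.0 kcal/mol, proved 2.7 kcal/mol too low. Counted from the start, the final form is 2.1 kcal/mol lower. The final form then faces a return barrier of 16.8 kcal/mol. On end minus start the forecaster said -2.0 kcal/mol, which is 0.1 kcal/mol too high. Zero-point energy is left out of the electronic energies, while a hydrogen moves in this step.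

On to the geometry, beginning with the hydride as it leaves the metal. Rh3-H3 is 1.54 Å at the start and 1.61 Å in the transition structure. On Rh3-H3 in the transition structure the forecaster offered 1.63 Å, which is 0.02 Å too long. Next comes the bond being made. C2-H3 passes from 1.57 Å at the saddle to 1.09 Å at the end. The guess for C2-H3 at the transition state, 1.72 Å, ended up 0.15 Å too long. The metal's hold on the alkene carbons follows. At the transition state Rh3-C2 comes to 2.26 Å, and Rh3-C1 measures 2.13 Å in the transition state. Then the alkene itself. At the saddle point C1-C2 reads 1.43 Å; it is 1.39 Å at the start and 1.53 Å at the end. The angle at the metal and the carbonyl labelled C5 finish the list. At the saddle point the angle C1-Rh3-H3 comes to 74°. At the start Rh3-C5 is 1.93 Å, at the transition state 1.95 Å.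

Last, the limits of this picture. Forms with the ligands rearranged were not computed. Only this one step of the cycle was computed.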